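The question is which bonds change in the step `CC[C:2]#[N+:3][O-:1].O=C/[CH:9]=[CH:6]/c1ccco1>>CC[C:2]1=[N:3][O:1][C@@H:9](C=O)[C@@H:6]1c1ccco1`, and how high its barrier stands.

Start with the left side. In `CC[C:2]#[N+:3][O-:1]`, C2 carries an ethyl group and is triple-bonded to N3, which bears a formal positive charge. N3 is joined to O1, which bears a formal negative charge. This partner is a nitrile oxide, and its three-atom chain has C2 and O1 as its two ends. The other partner, `O=C/[CH:9]=[CH:6]/c1ccco1`, has one carbon-carbon double bond between C6 and C9, drawn trans. C9 carries the formyl group. C6 carries a furan ring, attached through the ring carbon next to the ring oxygen. Each of these two alkene carbons also bears one hydrogen.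

Now read the right side. The product `CC[C:2]1=[N:3][O:1][C@@H:9](C=O)[C@@H:6]1c1ccco1` has a closed ring of five atoms: C2, N3, O1, C9 and C6. The two ends of the chain have joined the two alkene carbons, so this is a cycloaddition. C2-C6 forms and O1-C9 forms. The carbon with the ethyl group is thus bonded to the carbon with the furan ring, and the oxygen is bonded to the carbon with the formyl group. In the same step C2-N3 drops to a double bond and C6-C9 drops to a single bond. N3 and O1 stay joined, and neither bears a formal charge in the product. C6 and C9 are both stereocentres as drawn, and the ethyl, formyl and furan groups all survive unchanged on the new ring.

At the saddle point the reacting atoms form a ring of five atoms, and the carbonyl of the formyl group is s-cis to the reacting C6-C9 double bond.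

No structure was relaxed in a solvent: each number there rests on single points at the gas-phase geometries and is set against the gas phase; energies are electronic, at B3LYP-D3(BJ)/def2-SVP, the barrier counted from the complex of the two partners; 0.5 kcal/mol or less counts as about the same. The calculation gives this step a barrier of 14.8 kcal/mol in the gas phase. In acetonitrile the conductor-like model raises the barrier by 1.7 kcal/mol and SMD raises it by 1.8 kcal/mol. In toluene the conductor-like model raises the barrier by 0.8 kcal/mol and SMD raises it by 1.4 kcal/mol. Of the two solvents in the conductor-like model, acetonitrile gives the higher barrier, by 0.9 kcal/mol. By charge is meant the IAO charge. The labelled atoms are C2, N3 and O1 of the nitrile oxide and the alkene carbons C6 and C9; at them C2-C6 and O1-C9 form, C2-N3 drops to a double bond and C6-C9 drops to a single bond. At the transition state the labelled atoms bear 0.15 e less charge, signs aside, than at the reactant end of the path. Take 100 steps computed alike whose labelled atoms bear over 0.10 e less charge, signs aside, at the transition state: acetonitrile in the conductor-like model lowers the barrier in 30 of them, leaves it about the same in 35 and raises it in 35; this step is among the 35 with the higher barrier; in SMD acetonitrile raises this step's barrier.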